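`C[N:8](O[CH:1]=[CH2:7])[CH:2]=O`

A: N8 carries three groups: a methyl group, a formyl group through its carbon C2, and an oxygen. That oxygen bears a vinyl group, with C1 as the inner carbon and C7 as the terminal methylene end.

B: So C2 and C7 stand at opposite ends of the chain, and N8 is two bonds from C1. Write the reaction out.

A: As drawn, the step is `C[N:8](O[CH:1]=[CH2:7])[CH:2]=O>>C[N:8]1O[C@H:1]1[CH2:7][CH:2]=O`.

B: What has to change?

A: Two bonds form, C2-C7 and N8-C1. N8-C2 breaks, and C1-C7 drops to a single bond. The bonds that change all lie among N8, C2, C7 and C1.

B: And what stays?

A: The methyl group stays on N8, the oxygen stays bonded to both N8 and C1, and C2 keeps its oxygen. C1 ends up in a ring of three atoms with N8 and that oxygen, and C7 links the ring carbon to the formyl group.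

B: How would one read the sequence from the structures alone?

A: The forecaster reasoned that the oxygen next to N8 would drain the nitrogen lone pair and that the formyl carbon would then be only modestly held. It reasoned that stretching N8-C2 should be the cheapest motion available. C2-C7 should then form behind that cleavage, with the formyl carbon delivered to C7.

B: And the closure at C1?

A: The forecaster judged N8-C1 the most demanding geometric change. It expected that closure only after the formyl transfer was essentially complete. The path would then run in two stages: formyl transfer through the transition state, then ring closure.

B: What about the position and the height of the top?

A: The forecaster reasoned that the step gives up a formyl-nitrogen bond for a carbon-carbon bond and a three-membered ring, and it expected a late transition state. It reasoned that the migrating formyl group would have to pass through a bridging, partly dissociated arrangement, and it expected a large barrier.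

B: Now to the calculation. On what terms do we read it?

A: The level is B3LYP-D3(BJ)/def2-SVP in the gas phase and the energies are given in electronic energy, unless something else is named; a barrier is counted from the minimum at the reactant end of the path. By bond order is meant the Wiberg bond order in the IAO basis.

B: What do C2-C7, N8-C1 and N8-C2 look like on the climb?

A: Partway up, at 26% of the stretch of the path in which the bonds change the electronic energy at B3LYP-D3(BJ)/def2-SVP in the gas phase is 71.9 kcal/mol above the minimum at the reactant end of the path, with C2-C7 at 2.19 Å (bond order 0.28), N8-C1 at 1.70 Å (0.42), N8-C2 at 1.56 Å (0.78).

B: Where does the transition state itself fall?

A: The transition state lies at 31% of the stretch of the path in which the bonds change.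

B: How high is it?

A: The climb comes out as a 73.3 kcal/mol barrier in electronic energy above the minimum at the reactant end of the path at B3LYP-D3(BJ)/def2-SVP in the gas phase, beside a 71.5 kcal/mol barrier in electronic energy above the minimum at the reactant end of the path at ωB97M-V/def2-TZVP//B3LYP-D3(BJ)/def2-SVP in the gas phase. The blind forecast of 48.0 kcal/mol for the barrier in electronic energy above the minimum at the reactant end of the path at B3LYP-D3(BJ)/def2-SVP in the gas phase came out 25.3 kcal/mol too low.

B: And its position, taken by the bonds?

A: The blind forecast that the transition state would be late does not hold: judged by how far the bond changes have come, the transition state is central.

B: Do the bonds change together or one after the other?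

A: Take each bond at its midpoint: N8-C1 reaches half of its change at 29% of the stretch of the path in which the bonds change; C2-C7 reaches half of its change at 36% of that stretch; N8-C2 reaches half of its change at 46% of that stretch. Turning to the sequence, the blind forecast that N8-C2 would change before C2-C7 along the path has the numbers leaning against it: they put C2-C7 ahead, though not by enough on every measure for a firm call. The forecast that N8-C1 would close only after the formyl transfer does not hold: that bond reaches its midpoint first.

B: What of the overall shape of the path?

A: The forecast that the path would run in two stages does not hold: the path has a single stage.

B: What is there to look at past the saddle point?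

A: The same three bonds again: at 76% of the stretch of the path in which the bonds change the electronic energy at B3LYP-D3(BJ)/def2-SVP in the gas phase is 43.5 kcal/mol above the minimum at the reactant end of the path, with C2-C7 at 1.60 Å (bond order 0.90), N8-C1 at 1.42 Å (0.96), N8-C2 at 1.95 Å (0.29). At 76% of that stretch the path is not yet at its end: the energy there lies 26.6 kcal/mol above the minimum at the product end of the path. The calculation gives a reaction energy of 16.9 kcal/mol in electronic energy between the minima at the two ends of the path at B3LYP-D3(BJ)/def2-SVP in the gas phase.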